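`C/[CH:2]=[C:6](/N)[CH:3](C)[C:8](=O)O`

Bonds C3-C2, C8-C6 and C3-C8 are the ones at stake in the step `C/[CH:2]=[C:6](/N)[CH:3](C)[C:8](=O)O>>C[CH:2]1[C:6](N)([C:8](=O)O)[CH:3]1C`. By its class are meant the steps of two public data sets, computed anew, that share its pattern of bonds formed, broken and changed in order between the same elements. The reactant is an open-chain carboxylic acid with five carbons in its main chain. C8 is the carbon of the carboxylic acid group, and it is attached to C3. C3 carries one hydrogen and a methyl group, and it is also attached to C6. C6 bears an amino group and is joined by a double bond to C2, which carries one hydrogen and a methyl group. The molecule is thus an enamine, with the nitrogen on the alkene carbon C6 and the acid group on the neighbouring carbon C3, a saturated carbon. The step is an isomerisation: reactant and product hold the same atoms, and no second molecule takes part. C3-C2 forms and links two carbons that are both attached to C6 in the reactant. C8-C6 forms and C3-C8 breaks, so the carbon of the acid group is bound to C6 in place of C3. C6-C2 drops to a single bond. No bond to nitrogen, oxygen or hydrogen changes: C8 keeps both of its oxygens, and the amino group stays on C6. At the saddle point the reacting atoms form a ring of four atoms. The product is a cyclopropane, whose ring of three carbons is closed by the new C3-C2 bond. C6 now bears the amino group and the carboxylic acid group, and C2 and C3 each bear a methyl group and a hydrogen. Both barriers are electronic energies in the gas phase, counted from the minimum at the reactant end of the path, on geometries from B3LYP-D3(BJ)/def2-SVP. -0.5 kcal/mol: by so much this step's barrier moves from B3LYP/def2-SVP, 77.5 kcal/mol, to B3LYP-D3(BJ)/def2-SVP, 77.0 kcal/mol. Over 256 steps of the class, computed alike, that change has a median of -0.5 kcal/mol; its middle eight tenths run from -1.8 kcal/mol to +0.2 kcal/mol: this step lies inside that span. Between B3LYP/def2-SVP and B3LYP-D3(BJ)/def2-SVP the class's median move is small, -0.5 kcal/mol: on a next step of this class computed alike it is the allowance that counts: 1.3 kcal/mol around the barrier at B3LYP/def2-SVP with the median added, as in eight of ten or more of these steps. On this step itself 77.5 kcal/mol with the median added gives 77.0 kcal/mol, 0.0 kcal/mol from the 77.0 kcal/mol at B3LYP-D3(BJ)/def2-SVP: within that allowance; taken as it is, the barrier at B3LYP/def2-SVP misses that at B3LYP-D3(BJ)/def2-SVP by 0.5 kcal/mol; this step is itself among the 256 steps counted.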